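What happens to the barrier of this ring closure when one methyl group on the alkene becomes a nitro group?

Let us read the drawings before we touch any number. The methyl member runs `C/[N+:4]([CH2-:1])=[CH:3]/[C:2](C)=O.C/[CH:5]=[CH:9]/C>>C[N:4]1[CH2:1][C@H:9](C)[C@@H:5](C)[C@H:3]1[C:2](C)=O`, and the nitro member runs `C/[N+:4]([CH2-:1])=[CH:3]/[C:2](C)=O.C/[CH:9]=[CH:5]/[N+](=O)[O-]>>C[N:4]1[CH2:1][C@@H:9](C)[C@H:5]([N+](=O)[O-])[C@@H:3]1[C:2](C)=O`. The other partner is the same in both, `[CH2-:1]/[N+:4](C)=[CH:3]\[C:2](C)=O`. Its N4 carries a methyl group and is bonded to two further carbons. One of them, C1, is a plain methylene end. The other, C3, carries the acetyl group. Now turn to the alkene. C9 carries a methyl group in both members. C5 is the position that varies: it holds a methyl group in one member and a nitro group in the other. Two bonds form, C3-C5 and C1-C9, and C5-C9 and C3-N4 each drop to a single bond. The varied group stands directly on an atom that gains a bond. The product of each member holds a five-membered ring.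

What could one say from the structures alone? The forecaster reasoned that an alkene with just two methyl groups would be a poor partner for this dipole. It expected a nitro group on C5 to pull down the alkene's empty orbital. The forecaster expected the nitro member to have the lower barrier, and it guessed a definite size for the gap between the two members.

What follows is electronic energy at ωB97M-V/def2-TZVP on geometries from B3LYP-D3(BJ)/def2-SVP in the gas phase, with each barrier counted from the separated molecules, wherever nothing else is named. Where a member can go endo or exo, its exo transition state is the one taken; the endo paths are not compared here. Take the direction of the effect: the blind forecast that the nitro member would have the lower barrier holds: the barrier in electronic energy above the separated molecules at ωB97M-V/def2-TZVP//B3LYP-D3(BJ)/def2-SVP in the gas phase for the nitro member, 3.0 kcal/mol, is lower than that for the methyl member, 8.9 kcal/mol. On the size of the gap, the calculation finds that the barrier in electronic energy above the separated molecules at ωB97M-V/def2-TZVP//B3LYP-D3(BJ)/def2-SVP in the gas phase of the nitro member lies 5.9 kcal/mol below that of the methyl member. The blind forecast of 7.0 kcal/mol for the gap by which the nitro member would lie below the other, both barriers taken in electronic energy above the separated molecules at ωB97M-V/def2-TZVP//B3LYP-D3(BJ)/def2-SVP in the gas phase, came out 1.1 kcal/mol too large, which counts as a hit.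

Now let us look inside each transition state. The charges are IAO charges and the bond orders are of Wiberg's kind, in the IAO basis, at B3LYP-D3(BJ)/def2-SVP. The group was changed on C5. The bond to ask about next is therefore the one that C5 makes with the dipole. In the calculation, the share of its change in bond order that C3-C5 has made at the transition state of the nitro member, 15%, is smaller than that at the transition state of the methyl member, 21%. Then comes the new bond at the far end of the alkene: the share of its change in bond order that C1-C9 has made at the transition state of the methyl member, 43%, is larger than that at the transition state of the nitro member, 35%. Each member can also be read on its own. For the methyl member's pair of bonds, C1-C9 is further along than C3-C5 at the transition state of the methyl member. The nitro member has its own pair to read: at the transition state of the nitro member, C1-C9 is further along than C3-C5. On the position along the path, the transition state is early in both members.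

Next, look at the two carbons of the dipole that take on the new bonds. On the acetyl-bearing carbon, the charge on C3 at the transition state of the methyl member, -0.20 e, is more negative than that at the transition state of the nitro member, -0.17 e. At the methylene end, the charge on C1 at the transition state of the methyl member, -0.18 e, is more positive than that at the transition state of the nitro member, -0.21 e.

Where does the step end? Comparing the two sides of each reaction, the reaction energy in electronic energy between the separate, relaxed molecules of the two sides at ωB97M-V/def2-TZVP//B3LYP-D3(BJ)/def2-SVP in the gas phase for the methyl member, -55.7 kcal/mol, and that for the nitro member, -55.7 kcal/mol, are about the same. Finally, for the geometry's own level, the barrier in electronic energy above the separated molecules at B3LYP-D3(BJ)/def2-SVP in the gas phase for the nitro member, -3.7 kcal/mol, is lower than that for the methyl member, 3.5 kcal/mol.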